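Which bonds have to be made and broken in `C[C:8]#[N+:1][CH-:2]/[C:4](C)=[C:6](/c1cccc(C#N)c1)[CH3:5]>>C/[CH:8]=[N:1]/[CH:2]=[C:4](/C)[C:6](c1cccc(C#N)c1)=[CH2:5]`? H5-C8 forms, and H5-C5 breaks. H5 starts on C5, a methyl carbon attached to C6, and ends on C8, the carbon that carries the other end of the chain through N1. Between the two ends lie C6, C4, C2 and N1. The drawn structures also change along that chain: C5-C6 rises to a double bond, C4-C2 rises to a double bond, C6-C4 drops to a single bond, and N1-C8 drops from a triple to a double bond. C6 also bears a benzene ring with a cyano group at its meta position, and no bond of that ring changes as drawn. The step drawn here, read from left to right, is a [1,6] shift of hydrogen from a methyl group, cis to the dipole on the far carbon of the vinyl group, to the nitrile carbon of a C-vinyl nitrile ylide, giving a 2-azatriene.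

A sceptic asks what that name leaves open. How high is the saddle point of this step, and how much of that figure belongs to the level chosen? The saddle point and the minima on both sides were optimised at B3LYP-D3(BJ)/def2-SVP in the gas phase, and every other level here is a single point on those geometries. What has to be known, then, is one number for each level, with the name of the level attached. Here the level is B3LYP-D3(BJ)/def2-SVP in the gas phase, energies are told in electronic energy and a barrier is measured from the reactant at its lowest located minimum, save where something else is named.

For the level of the optimisation, the calculation arrives at a barrier of 11.5 kcal/mol at B3LYP-D3(BJ)/def2-SVP in the gas phase, in electronic energy, above the reactant at its lowest located minimum. Does a single point give another figure? The first one yields a barrier of 15.1 kcal/mol at M06-2X/def2-TZVP//B3LYP-D3(BJ)/def2-SVP in the gas phase, in electronic energy, above the reactant at its lowest located minimum. The second one yields a barrier of 9.9 kcal/mol at PBE0-D3(BJ)/def2-SVP//B3LYP-D3(BJ)/def2-SVP in the gas phase, in electronic energy, above the reactant at its lowest located minimum.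

Where does the product lie against the reactant? The optimised minima come out with a reaction energy of -21.9 kcal/mol at B3LYP-D3(BJ)/def2-SVP in the gas phase, in electronic energy, between the reactant and the product, each at its lowest located minimum. The first single point yields a reaction energy of -24.5 kcal/mol at M06-2X/def2-TZVP//B3LYP-D3(BJ)/def2-SVP in the gas phase, in electronic energy, between the reactant and the product, each at its lowest located minimum. The second one yields a reaction energy of -21.5 kcal/mol at PBE0-D3(BJ)/def2-SVP//B3LYP-D3(BJ)/def2-SVP in the gas phase, in electronic energy, between the reactant and the product, each at its lowest located minimum.

What remains to be asked is the size and direction of each shift in the barrier, taken against the level of the optimisation. For the first single point, going from B3LYP-D3(BJ)/def2-SVP to M06-2X/def2-TZVP//B3LYP-D3(BJ)/def2-SVP, in electronic energy in the gas phase, raises the barrier, counted from the reactant at its lowest located minimum, by 3.6 kcal/mol. For the second, going from B3LYP-D3(BJ)/def2-SVP to PBE0-D3(BJ)/def2-SVP//B3LYP-D3(BJ)/def2-SVP, in electronic energy in the gas phase, lowers the barrier, counted from the reactant at its lowest located minimum, by 1.6 kcal/mol.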